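`COc1ccc([C:8]2=[C:6](C(F)(F)F)[CH2:9][O:3][C:5](=O)[CH2:4]2)cc1>>COc1ccc([C:8]([C:6](C(F)(F)F)=[CH2:9])=[CH2:4])cc1.O=[C:5]=[O:3]`

`N#CC[C:8]1=[C:6](C(F)(F)F)[CH2:9][O:3][C:5](=O)[CH2:4]1>>N#CC[C:8]([C:6](C(F)(F)F)=[CH2:9])=[CH2:4].O=[C:5]=[O:3]`

Each of the two reactions drawn here, read from left to right, is a retro-hetero-Diels-Alder loss of carbon dioxide from a 3,6-dihydro-2-pyranone to a diene.

Start with what stays the same: the 4-methoxyphenyl member and the cyanomethyl member share one reacting core. Each reactant is a six-membered ring with one oxygen in it. Going round the ring: C4 is a methylene, C5 the carbonyl carbon, O3 the ring oxygen, C9 a second methylene, then C6 and C8, joined by the ring double bond. C6 carries a trifluoromethyl group in both.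

The bond changes are the same in both members. C4-C5 breaks and C9-O3 breaks, which opens the ring at two places and takes C5 out with O3 and its carbonyl oxygen. No pair of separate atoms becomes newly bonded. The rest happens in bonds already there: C4-C8 rises to a double bond, C6-C9 rises to a double bond, O3-C5 rises to a double bond, and C8-C6 drops to a single bond.

The one group that changes sits on C8. In the 4-methoxyphenyl member, C8 holds a benzene ring directly, with a methoxy group para to the bond to C8. In the cyanomethyl member, C8 holds a methylene that ends in a cyano group. C8 is in neither breaking bond, but it is bonded directly to C4, an end of C4-C5, and both of its ring bonds change order.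

Products: carbon dioxide, made of C5, O3 and the carbonyl oxygen, and a diene with methylene ends at C4 and C9, the changed group still on C8 and the trifluoromethyl group still on C6.

No structure is optimised anew for either level: the geometries are those of B3LYP-D3(BJ)/def2-SVP; every barrier below is an electronic energy in the gas phase; which barrier is the lower is said only for gaps over 1.0 kcal/mol; for either member a barrier is the height above the reactant at its lowest located minimum.

The barriers at B3LYP-D3(BJ)/def2-SVP are 36.9 kcal/mol for the 4-methoxyphenyl member and 40.3 kcal/mol for the cyanomethyl member; the gap is 3.4 kcal/mol, and the lower barrier is the 4-methoxyphenyl member's.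

The 4-methoxyphenyl member comes to a barrier of 43.3 kcal/mol at ωB97M-V/def2-TZVP, the cyanomethyl member to one of 45.6 kcal/mol; between the two lies a gap of 2.3 kcal/mol, the 4-methoxyphenyl member being the lower.

Set against B3LYP-D3(BJ)/def2-SVP, ωB97M-V/def2-TZVP moves the 4-methoxyphenyl member's barrier by +6.4 kcal/mol and the cyanomethyl member's by +5.3 kcal/mol; taken as the cyanomethyl member's barrier less the 4-methoxyphenyl member's, the gap is +3.4 kcal/mol at B3LYP-D3(BJ)/def2-SVP and +2.3 kcal/mol at ωB97M-V/def2-TZVP, a move of 1.1 kcal/mol.

Across 387 counted pairs of 306 reactions in this class, a gap moves by 0.6 kcal/mol in the median where a barrier moves by 5.7 kcal/mol (sizes alone), and by 1.3 kcal/mol or less in eight pairs of ten; where the gap is called at B3LYP-D3(BJ)/def2-SVP, in 267 pairs, the order holds at ωB97M-V/def2-TZVP in 226, turns in none and is too close to call in 41; this pair is among those counted.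

Turning to a further pair of the class, take the gap at B3LYP-D3(BJ)/def2-SVP as the estimate of the gap at ωB97M-V/def2-TZVP, usually to within 1.3 kcal/mol; a single barrier is another matter: its median move, 5.7 kcal/mol, is at least twice the gap's, 0.6 kcal/mol; these numbers leave aside how near either level comes to the truth.

Here the gap moves by 1.1 kcal/mol, which is within the allowance of 1.3 kcal/mol; the pair's order holds: the 4-methoxyphenyl member has the lower barrier at B3LYP-D3(BJ)/def2-SVP and at ωB97M-V/def2-TZVP.

How often such an estimate holds was counted on some computed cases of the class; for further cases it may hold less often.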